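Trace the reaction `CC(=O)[CH:1]=[N+:4]=[N-:7].COC[C:6]1=[CH:5]CCC1>>COC[C@:6]12CCC[C@H:5]1[C@H:1](C(C)=O)[N:4]=[N:7]2` along its path from the reactant end to the product end, and give its barrier and the place of its transition state.

The bonds to be made are C1-C5 and N7-C6. C1-N4 drops to a single bond, and C5-C6 drops to a single bond. No bond is drawn as breaking.

The step drawn here, read from left to right, is a 1,3-dipolar cycloaddition of a diazo compound to an alkene.

Now the partners. In `CC(=O)[CH:1]=[N+:4]=[N-:7]`, C1 carries a hydrogen and the acetyl group and is joined to N4, which is joined to the terminal nitrogen N7. In `COC[C:6]1=[CH:5]CCC1`, the double bond C5-C6 lies in a ring of five carbons; C6 carries the methoxymethyl group and C5 carries a hydrogen. The three methylene groups of that ring remain unchanged in the drawing, and so do the ketone carbonyl group and the ether oxygen.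

C1 joins C5 and N7 joins C6, so a new ring closes through C1, N4, N7, C6 and C5. It holds five atoms and shares C5-C6 with the carbocycle, which gives two fused rings of five. N4-N7 is drawn as a double bond on both sides. In the drawn product, C1, C5 and C6 are stereocentres, with the acetyl group on C1 and the methoxymethyl group on C6.

Unless something else is named, barriers are counted from the complex of the two partners and given in electronic energy, in the gas phase, at B3LYP-D3(BJ)/def2-SVP. Bond orders are Wiberg bond orders in the IAO basis and charges are IAO charges. Along the path the bonds change in one stage.

Watching C1-C5 and N7-C6, at 3% of the stretch of the path in which the bonds change, the electronic energy at B3LYP-D3(BJ)/def2-SVP in the gas phase is 12.3 kcal/mol above the complex of the two partners, with C1-C5 at 2.62 Å (bond order 0.06), N7-C6 at 2.55 Å (0.05).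

How high is the barrier? The climb comes out as a barrier of 21.8 kcal/mol in electronic energy above the complex of the two partners at B3LYP-D3(BJ)/def2-SVP in the gas phase. Beside it stands a barrier of 23.9 kcal/mol in electronic energy above the complex of the two partners at ωB97M-V/def2-TZVP//B3LYP-D3(BJ)/def2-SVP in the gas phase.

Where does the transition state lie? 37% of the stretch of the path in which the bonds change lies before the transition state. How far have the forming bonds come there? Early or late is judged here by the bond orders: on average the two forming bonds have come 34% of their way at the transition state (early under 40%, late over 60%), which makes it early; the place on the way, in per cent of the stretch, is a second measure.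

At the transition state the reacting atoms form a ring of five atoms, and the arrangement is s-trans: the non-reacting carbonyl group on C1 has its oxygen on the side of its bond to C1 away from the double bond C1-N4.

Then, for C1-C5 and N7-C6 again, at 97% of the stretch of the path in which the bonds change, the electronic energy at B3LYP-D3(BJ)/def2-SVP in the gas phase is 14.7 kcal/mol below the complex of the two partners, with C1-C5 at 1.61 Å (bond order 0.94), N7-C6 at 1.66 Å (0.87). From the point at 97% of that stretch the energy has 7.0 kcal/mol yet to fall to the minimum at the product end of the path. The calculation gives a reaction energy of -21.7 kcal/mol in electronic energy between the minima at the two ends of the path at B3LYP-D3(BJ)/def2-SVP in the gas phase. With the geometries unchanged, a better level, ωB97M-V/def2-TZVP, gives this step a reaction energy of -30.5 kcal/mol.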